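Read from the structures as drawn, `c1cc(C[C:3](=[O:5])[CH2:6][SiH3:4])ccn1>>c1cc(C[C:3]([O:5][SiH3:4])=[CH2:6])ccn1`, a ketone carbonyl and a silyl group sit one methylene apart. The step drawn here, read from left to right, is a 1,3-shift of a silyl group from carbon to oxygen.

The reactant `[O:5]=[C:3]([CH2:6][SiH3:4])Cc1ccncc1` is a ketone whose carbonyl carbon C3 bears the doubly bonded oxygen O5 and two methylene groups. One of these is C6, which holds the silicon atom Si4, and Si4 carries three hydrogens in addition to its bond to C6. The other methylene group has no label and joins C3 to a pyridine ring, a six-membered ring with one nitrogen atom. The attachment is at the ring carbon across from that nitrogen. The ring and its methylene link stand unchanged on both sides of the arrow, and both molecules are drawn neutral, with no formal charge on any atom. The two structures hold the same atoms.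

The reacting atoms form a chain of four in the reactant, running O5, C3, C6, Si4, so that the silicon and the oxygen stand at opposite ends of it. Four bonds along and across this chain change. The Si4-C6 bond breaks, and the Si4-O5 bond forms, closing the gap between the two ends. Within the chain, C6-C3 rises to a double bond, and C3-O5 drops to a single bond.

New in the product `[CH2:6]=[C:3](Cc1ccncc1)[O:5][SiH3:4]`, a silyl enol ether, are the Si4-O5 bond and the double bond C6-C3. O5 now bears C3 and the silyl group, C3 bears O5, C6 and the ring-side methylene, and C6 is a methylene end with two hydrogens.

In this class one molecule passes through the saddle point; level, geometries and harmonic frequencies: B3LYP-D3(BJ)/def2-SVP, gas phase; both barriers count from the reactant at its lowest located minimum. Vibrations keep half a quantum each even at absolute zero: the zero-point energy; its change on the way to the saddle point goes into the barrier. The barrier goes from 33.2 kcal/mol in electronic energy to 32.4 kcal/mol with zero-point energy: by -0.8 kcal/mol. Four in five of 135 counted reactions of the class show a correction from -1.2 kcal/mol to -0.8 kcal/mol, median -1.0 kcal/mol. Among these reactions a correction of -1.0 kcal/mol brought the electronic barrier to the one with zero-point energy, within a margin of 0.2 kcal/mol, in at least four cases in five. What the median correction gives here, 32.2 kcal/mol, misses the computed 32.4 kcal/mol by 0.2 kcal/mol: inside the margin.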